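I begin with the groups as drawn: `C/[N:7]=[CH:3]/[CH:4]=[C:5](/C#N)[CH3:9]>>C[NH:7]/[CH:3]=[CH:4]\[C:5](C#N)=[CH2:9]`. On the left, N7 bears a methyl group and a double bond to C3. C3 joins C4, and C4 is double-bonded to C5. C5 bears the cyano group and the methyl carbon C9, which holds H9. On the right, the former H9 sits on N7 and C9 has become a methylene end. So H9-N7 forms and H9-C9 breaks. C9-C5 rises to a double bond, and so does C4-C3. C5-C4 drops to a single bond, and so does C3-N7. I commit to that reading of the drawing.

The step drawn here, read from left to right, is a [1,5] sigmatropic shift of hydrogen from a methyl group, cis to the imine carbon and facing the lone pair of nitrogen, to the nitrogen of a 1-azadiene, giving a dienamine.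

Now the forecast from the structures alone. The forecaster reasoned that the nitrogen terminus would help polarise the transfer. It expected the cyano group on C5 to make the departing hydrogen somewhat protic. Such push-pull character should lower the barrier relative to a plain hydrocarbon shift. For the overall step, the forecaster thought that trading the imine for an enamine would cost some energy. It argued that a conjugated chain running from the nitrogen lone pair to the cyano group would pay that cost back, but this premise is mistaken: the cyano group on C5 is cross-conjugated, and the lone pair spreads only onto C4 and C9. On the forecaster's premise, the two effects should roughly cancel and leave the step slightly uphill.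

Next I need a convention for the energies. Unless something else is named, barriers are counted from the reactant at its lowest located minimum and given in electronic energy, in the gas phase, at ωB97M-V/def2-TZVP//B3LYP-D3(BJ)/def2-SVP. One saddle point can carry several numbers, and I take them one at a time.

I start with the bare electronic energy. The calculation reaches a barrier of 31.2 kcal/mol above the reactant at its lowest located minimum, in electronic energy at ωB97M-V/def2-TZVP//B3LYP-D3(BJ)/def2-SVP in the gas phase. The blind forecast of 33.0 kcal/mol for the barrier in electronic energy above the reactant at its lowest located minimum at ωB97M-V/def2-TZVP//B3LYP-D3(BJ)/def2-SVP in the gas phase was 1.8 kcal/mol too high, which counts as a hit.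

Zero-point energy comes next, and with it I have a barrier of 28.5 kcal/mol above the reactant at its lowest located minimum, in electronic energy with zero-point energy at ωB97M-V/def2-TZVP//B3LYP-D3(BJ)/def2-SVP in the gas phase.

The enthalpy of activation is the heat content of the saddle point minus that of the reactant, with zero-point and thermal energy included. For this step the calculation has a barrier of 27.9 kcal/mol above the reactant at its lowest located minimum, in enthalpy at ωB97M-V/def2-TZVP//B3LYP-D3(BJ)/def2-SVP in the gas phase.

Free energy is the next kind, and here I find a barrier of 29.3 kcal/mol above the reactant at its lowest located minimum, in free energy (harmonic, 1 atm) at ωB97M-V/def2-TZVP//B3LYP-D3(BJ)/def2-SVP in the gas phase. The low modes get their own treatment in a barrier of 29.3 kcal/mol above the reactant at its lowest located minimum, in free energy (low modes after Grimme, 1 atm) at ωB97M-V/def2-TZVP//B3LYP-D3(BJ)/def2-SVP in the gas phase. The standard state is the last choice, which brings a barrier of 29.3 kcal/mol above the reactant at its lowest located minimum, in free energy (harmonic, 1 M) at ωB97M-V/def2-TZVP//B3LYP-D3(BJ)/def2-SVP in the gas phase. Both choices at once give a barrier of 29.3 kcal/mol above the reactant at its lowest located minimum, in free energy (low modes after Grimme, 1 M) at ωB97M-V/def2-TZVP//B3LYP-D3(BJ)/def2-SVP in the gas phase.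

Now the zero of the count. The minimum at the reactant end of the path is a starting point of its own. Counted from there, the electronic climb comes out as a barrier of 29.8 kcal/mol above the minimum at the reactant end of the path, in electronic energy at ωB97M-V/def2-TZVP//B3LYP-D3(BJ)/def2-SVP in the gas phase.

Last, I ask where the step leads. The path has a 3.2 kcal/mol reaction energy between the minima at the two ends of the path, in electronic energy at ωB97M-V/def2-TZVP//B3LYP-D3(BJ)/def2-SVP in the gas phase. Its ends also show a 2.7 kcal/mol reaction energy between the minima at the two ends of the path, in electronic energy at B3LYP-D3(BJ)/def2-SVP in the gas phase. The step has a 2.4 kcal/mol reaction energy between the reactant and the product, each at its lowest located minimum, in electronic energy at ωB97M-V/def2-TZVP//B3LYP-D3(BJ)/def2-SVP in the gas phase. The blind forecast of 2.0 kcal/mol for the reaction energy in electronic energy between the reactant and the product, each at its lowest located minimum at ωB97M-V/def2-TZVP//B3LYP-D3(BJ)/def2-SVP in the gas phase was 0.4 kcal/mol too low, which counts as a hit.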